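`Cl[C:7]1=[CH:3]C[CH:2]=[CH:9]1.O=C[C:8](F)=[CH2:1]`

Two carbon-carbon bonds have to be made here, C3-C1 and C2-C8, and nothing is broken outright. The diene is `Cl[C:7]1=[CH:3]C[CH:2]=[CH:9]1`, a five-membered carbocycle with chlorine on C7. Its partner is `O=C[C:8](F)=[CH2:1]`, where C8 carries both the fluorine and the aldehyde group and C1 is the plain methylene end. As C3-C1 forms and C2-C8 forms, C3-C7 drops to a single bond, C9-C2 drops to a single bond, and C1-C8 drops to a single bond, while C7-C9 rises to a double bond. What comes out is the bridged bicycle `O=C[C@@:8]1(F)[C@H:2]2C[C@H:3]([C:7](Cl)=[CH:9]2)[CH2:1]1`, with the chlorine still on the new alkene carbon C7 and the fluorine and aldehyde group on the quaternary carbon C8.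

At the saddle point the reacting atoms C1, C3, C7, C9, C2 and C8 make a ring of six atoms. The approach located is the exo one, and the aldehyde partner is s-cis. All structures along this step, the saddle point and the minima on both sides of it, were optimised at B3LYP-D3(BJ)/def2-SVP; each other level is a single point on those same structures.

For somebody who wants to quote a barrier for this cycloaddition, the open questions are practical ones. How high is the climb from the two separate molecules at the level that found the geometries? What do the other two levels make of the same saddle point? And what energy does ring formation give back at each of them?

A word on conventions comes before any energy: the level is B3LYP-D3(BJ)/def2-SVP in the gas phase and the energies are given in electronic energy, unless something else is named; a barrier is counted from the separated molecules.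

For the climb, the barrier in electronic energy above the separated molecules in the gas phase, always with the saddle point and the minima on both sides as optimised at B3LYP-D3(BJ)/def2-SVP, comes to 3.5 kcal/mol at B3LYP-D3(BJ)/def2-SVP, 12.5 kcal/mol at B3LYP/def2-SVP and 10.3 kcal/mol at M06-2X/def2-TZVP.

Now the reaction energies. The geometry's own level yields a -30.4 kcal/mol reaction energy in electronic energy between the separate, relaxed molecules of the two sides at B3LYP-D3(BJ)/def2-SVP in the gas phase. Next stands a -22.1 kcal/mol reaction energy in electronic energy between the separate, relaxed molecules of the two sides at B3LYP/def2-SVP//B3LYP-D3(BJ)/def2-SVP in the gas phase. The third level returns a -30.4 kcal/mol reaction energy in electronic energy between the separate, relaxed molecules of the two sides at M06-2X/def2-TZVP//B3LYP-D3(BJ)/def2-SVP in the gas phase.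

That leaves the shifts of the barrier against the geometry's own level, in the same order. According to the computed values, going from B3LYP-D3(BJ)/def2-SVP to B3LYP/def2-SVP//B3LYP-D3(BJ)/def2-SVP, in electronic energy in the gas phase, raises the barrier, counted from the separated molecules, by 9.0 kcal/mol. For the remaining level, going from B3LYP-D3(BJ)/def2-SVP to M06-2X/def2-TZVP//B3LYP-D3(BJ)/def2-SVP, in electronic energy in the gas phase, raises the barrier, counted from the separated molecules, by 6.9 kcal/mol.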